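Let us put the step on the board and read it slowly: `COC[c:5]1[n:1][n:6](C)[c:9](=O)[o:2]1>>COC[C:5]#[N+:1][N-:6]C.O=[C:9]=[O:2]`. The reactant is a five-membered ring. C5 carries the methoxymethyl group and sits between O2 and N1. N6 carries the methyl group, and C9, with its carbonyl oxygen, sits between N6 and O2. Two ring bonds break, C5-O2 and N6-C9, so C9 and O2 leave the ring as one unit with the carbonyl oxygen. What stays behind is an open chain: the methoxymethyl group on C5, then N1, then N6 with its methyl group. On the right, the drawing gives N1 a positive formal charge and N6 a negative one. C5-N1 is drawn there as a triple bond, and C9-O2 rises to a double bond in the carbon dioxide.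

The step drawn here, read from left to right, is a loss of carbon dioxide from a 1,3,4-oxadiazol-2(3H)-one to a nitrile imine.

Three things are open for us. How high is the saddle point between these two ends? From where on the energy scale do we count it? And what do other levels of theory say about the same saddle point?

We begin by fixing our convention: energies are given in electronic energy at ωB97M-V/def2-TZVP//B3LYP-D3(BJ)/def2-SVP in the gas phase, unless something else is named, and a barrier is counted from the reactant at its lowest located minimum. For this saddle point we have a barrier in electronic energy above the reactant at its lowest located minimum at ωB97M-V/def2-TZVP//B3LYP-D3(BJ)/def2-SVP in the gas phase that comes to 59.1 kcal/mol.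

One molecule stands on the left of the arrow, so the count needs no partner. The path does have its own minimum at the reactant end, and that gives us a second starting point. Counted from there, the calculation arrives at a barrier in electronic energy above the minimum at the reactant end of the path at ωB97M-V/def2-TZVP//B3LYP-D3(BJ)/def2-SVP in the gas phase that comes to 58.6 kcal/mol.

Now we leave the structures alone and turn to the levels. With the saddle point and the minima on both sides kept as optimised at B3LYP-D3(BJ)/def2-SVP, the barrier in electronic energy above the reactant at its lowest located minimum in the gas phase comes to 52.5 kcal/mol at B3LYP-D3(BJ)/def2-SVP, 53.7 kcal/mol at B3LYP-D3(BJ)/6-31G(d), 57.4 kcal/mol at M06-2X/6-311+G(d,p), 58.1 kcal/mol at ωB97X-D/def2-TZVP and 59.1 kcal/mol at ωB97M-V/def2-TZVP.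

Let us take the three shifts one at a time. To begin with, set against B3LYP-D3(BJ)/def2-SVP, B3LYP-D3(BJ)/6-31G(d)//B3LYP-D3(BJ)/def2-SVP raises the barrier, counted from the reactant at its lowest located minimum, by 1.2 kcal/mol, both in electronic energy in the gas phase. Next, set against B3LYP-D3(BJ)/def2-SVP, M06-2X/6-311+G(d,p)//B3LYP-D3(BJ)/def2-SVP raises the barrier, counted from the reactant at its lowest located minimum, by 4.9 kcal/mol, both in electronic energy in the gas phase. And set against B3LYP-D3(BJ)/def2-SVP, ωB97X-D/def2-TZVP//B3LYP-D3(BJ)/def2-SVP raises the barrier, counted from the reactant at its lowest located minimum, by 5.6 kcal/mol, both in electronic energy in the gas phase.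

Where does the step lead? The path ends with a reaction energy of 45.7 kcal/mol in electronic energy between the minima at the two ends of the path at ωB97M-V/def2-TZVP//B3LYP-D3(BJ)/def2-SVP in the gas phase. The same path also carries a reaction energy of 40.0 kcal/mol in electronic energy between the minima at the two ends of the path at B3LYP-D3(BJ)/def2-SVP in the gas phase.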